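What bonds change in the reaction `[CH2:4]=[O+:8][O-:9].CC(=O)/[CH:6]=[CH:3]/Cl>>CC(=O)[C@H:6]1[CH2:4][O:8][O:9][C@@H:3]1Cl`, and how high is its barrier?

Two bonds have to be made: C4-C6 forms and O9-C3 forms. Two others change their order: C4-O8 drops to a single bond and C6-C3 drops to a single bond. No connection between atoms is broken, so every atom of the two partners stays in the product.

The structures of the partners show where these changes fall. The three-atom partner `[CH2:4]=[O+:8][O-:9]` is a chain of the methylene carbon C4, the central oxygen O8 with a formal positive charge, and the terminal oxygen O9 with a formal negative charge. Its two ends are C4 and O9, and these are the atoms that take up the new bonds. The alkene `CC(=O)/[CH:6]=[CH:3]/Cl` carries an acetyl group on C6 and a chlorine on C3, and these two groups stand on opposite sides of the double bond as drawn. Each of the two alkene carbons also bears one hydrogen.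

The product `CC(=O)[C@H:6]1[CH2:4][O:8][O:9][C@@H:3]1Cl` shows the pairing: the methylene carbon C4 binds C6, the carbon with the acetyl group, and the oxygen O9 binds C3, the carbon with the chlorine. Going round the ring of the product gives C6, C4, O8, O9, C3 and back to C6, so it has five members. The two oxygens remain bonded to each other and form a peroxide link in that ring. The formal charges on O8 and O9 are gone, and the product is drawn with no charges. The acetyl group and the chlorine take no part in the bonds that change and remain as substituents on C6 and C3, which are both stereocentres in the product. The transition state of this step is endo, with the acetyl carbonyl group s-trans to the reacting double bond of the alkene.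

Energies are electronic, at B3LYP-D3(BJ)/def2-SVP; the barrier is counted from the complex of the two partners; each number in a solvent rests on single points at the gas-phase geometries and is set against the gas phase; 0.5 kcal/mol or less counts as about the same. The calculation finds a barrier of 1.3 kcal/mol in the gas phase. None of the four media moves the barrier by more than 0.5 kcal/mol: acetonitrile up 0.3 in the conductor-like model and 0.0 in SMD, toluene up 0.1 and down 0.1: all four count as about the same as in the gas phase. Charges are IAO charges. The labelled atoms are C4, O8 and O9 in the three-atom partner and C6 and C3 in the alkene: C4-C6 forms, O9-C3 forms, C4-O8 drops to a single bond and C6-C3 drops to a single bond. At the transition state the labelled atoms bear about as much charge, signs aside, as at the reactant end of the path: within 0.10 e. Take the 8,461 steps computed alike whose labelled atoms bear about as much charge, signs aside, at the transition state, within 0.10 e: in every 100 of them acetonitrile in the conductor-like model lowers the barrier in 54, leaves it about the same in 33 and raises it in 13; this step is among the 33 with about the same barrier; in SMD acetonitrile leaves this step's barrier about the same.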